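Look at `C[C:9]1=[C:5](N)[N:4]=[CH:8]N(C)C1` before anything else. It is a six-membered ring. C9 carries a methyl group and is joined to a ring methylene; C5, its partner in the double bond, carries the amino group. C5 is bonded to N4, and N4 is doubly bonded to C8, a carbon with one hydrogen whose other neighbour is the ring nitrogen that bears a methyl group.

Now put the product `CN1CC2(C)C(N)=NC12` beside it. What has changed? With the labels in place the step reads `CN1C[C:9](C)=[C:5](N)[N:4]=[CH:8]1>>CN1C[C:9]2(C)[CH:8]1[N:4]=[C:5]2N`. One new bond appears: C9-C8 forms, across the ring. C5-C9 drops to a single bond. C5-N4 rises to a double bond. C8-N4 drops to a single bond. No bond breaks. The four atoms C9, C5, N4 and C8 now make a small ring of their own inside the product, fused to what is left of the old ring, and C9 has become a carbon with four carbon neighbours.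

What does the saddle point look like? The reacting atoms form a ring of four atoms there.

You will want a height for this step, and a height always belongs to a level. Here is the convention for what comes next: the level is B3LYP-D3(BJ)/def2-SVP in the gas phase and the energies are given in electronic energy, unless something else is named; a barrier is counted from the minimum at the reactant end of the path. The saddle point and the minima on both sides were optimised there; the two further levels are single points on those same structures.

So two questions are open. What does leaving out the dispersion term do to the number? And what does the second change of level do to it?

Take the shifts in that order. For the same functional with the dispersion term left out, going from B3LYP-D3(BJ)/def2-SVP to B3LYP/def2-SVP//B3LYP-D3(BJ)/def2-SVP, in electronic energy in the gas phase, moves the barrier, counted from the minimum at the reactant end of the path, by 0.4 kcal/mol, which counts as about the same. For the second change, going from B3LYP-D3(BJ)/def2-SVP to ωB97M-V/def2-TZVP//B3LYP-D3(BJ)/def2-SVP, in electronic energy in the gas phase, lowers the barrier, counted from the minimum at the reactant end of the path, by 3.4 kcal/mol.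

How high is the barrier itself, then, level by level? For this ring closure, the barrier in electronic energy above the minimum at the reactant end of the path in the gas phase, always with the saddle point and the minima on both sides as optimised at B3LYP-D3(BJ)/def2-SVP, comes to 63.6 kcal/mol at B3LYP-D3(BJ)/def2-SVP, 63.2 kcal/mol at B3LYP/def2-SVP and 60.2 kcal/mol at ωB97M-V/def2-TZVP.

And where does the product lie relative to the reactant? At the geometry's own level the calculation gives a reaction energy in electronic energy between the minima at the two ends of the path at B3LYP-D3(BJ)/def2-SVP in the gas phase that comes to 42.5 kcal/mol. Next you have a reaction energy in electronic energy between the minima at the two ends of the path at B3LYP/def2-SVP//B3LYP-D3(BJ)/def2-SVP in the gas phase that comes to 41.8 kcal/mol. The third entry is a reaction energy in electronic energy between the minima at the two ends of the path at ωB97M-V/def2-TZVP//B3LYP-D3(BJ)/def2-SVP in the gas phase that comes to 35.3 kcal/mol.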